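How close can a person come to the barrier and the transition state of this ring closure from the structures alone?

Good question, so let us begin with what the forecaster could see and what it could not. It had the two structures, the bonds that change, the level and the medium, and it had no number of the calculation. Here is the reaction as drawn: `CN(C)c1ccc([C:6](/[CH:7]=[CH:5]\[CH:8]=[CH2:3])=[O:2])cc1>>CN(C)c1ccc([C:6]2=[CH:7][CH:5]=[CH:8][CH2:3][O:2]2)cc1`. As drawn, from left to right, this step is a 6 pi electrocyclic ring closure.

Read the drawing atom by atom. C3, the terminal methylene carbon of the open chain, and O2, the carbonyl oxygen, are the two ends that meet, and C3-O2 forms. The product holds a six-membered ring with one oxygen in it. Around that ring the drawn double bonds move: C6-O2, C5-C7 and C3-C8 each drop to a single bond, while C8-C5 and C7-C6 rise to double bonds. C6 carries the benzene ring with its para dimethylamino group on both sides of the arrow, and no bond of that benzene ring changes as drawn.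

Now the forecast. The forecaster reasoned that the dimethylamino group should conjugate into the carbonyl and stabilise the open form. It expected part of that conjugation to be given up in the ring. The forecaster argued that the reactant, counted from its most stable extended conformer, would have to fold into a helical shape to close. It thought the ring product would be only weakly favoured. The forecaster concluded that the barrier should stand somewhat above that of a plain all-carbon closure. The forecaster reasoned that the new bond at the transition state should lie between contact distance and the final single bond. It expected a carbon-oxygen bond to come out a little shorter than a carbon-carbon one at that point. The forecaster concluded that the pi shift and the new bond should have come equally far, and that the transition state should be central.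

Now to what the calculation holds. Here the level is ωB97M-V/def2-TZVP//B3LYP-D3(BJ)/def2-SVP in the gas phase, energies are told in electronic energy and a barrier is measured from the reactant at its lowest located minimum, save where something else is named. The saddle point between the two minima has a single imaginary frequency of 452i cm-1. The path runs in one stage. How high is the climb? One set of structures, the saddle point and the minima on both sides as optimised at B3LYP-D3(BJ)/def2-SVP, gives a barrier in electronic energy above the reactant at its lowest located minimum in the gas phase of 22.1 kcal/mol at B3LYP-D3(BJ)/def2-SVP, 23.2 kcal/mol at B3LYP/6-31G(d), 20.7 kcal/mol at PBE0-D3(BJ)/def2-SVP, 23.7 kcal/mol at ωB97X-D/6-311+G(d,p) and 22.7 kcal/mol at ωB97M-V/def2-TZVP. The blind forecast of 25.0 kcal/mol for the barrier in electronic energy above the reactant at its lowest located minimum at ωB97M-V/def2-TZVP//B3LYP-D3(BJ)/def2-SVP in the gas phase proved 2.3 kcal/mol too high. Across the whole step the energy comes to a -1.3 kcal/mol reaction energy in electronic energy between the reactant and the product, each at its lowest located minimum at ωB97M-V/def2-TZVP//B3LYP-D3(BJ)/def2-SVP in the gas phase.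

Next, the new bond. The optimised product has C3-O2 at 1.43 Å at the product end of the path. The same bond stands with C3-O2 at 1.97 Å at the transition state. The forecast of 2.05 Å for C3-O2 proved 0.08 Å too long, which counts as a hit.

What of the look of the transition state? By bond order is meant the Wiberg bond order in the IAO basis, by charge the IAO charge, at B3LYP-D3(BJ)/def2-SVP. C3 carries -0.25 e on C3 at the reactant end of the path and -0.10 e on C3 at the transition state. O2 has -0.45 e on O2 at the reactant end of the path and -0.40 e on O2 at the transition state. The new bond comes with a bond order of 0.38 for C3-O2, and C3-O2 has covered 38% of the way to its product bond order. Around the ring the calculation has a bond order of 1.39 for C8-C5, a bond order of 1.24 for C7-C6 and a bond order of 1.44 for C3-C8. Beside these stand a bond order of 1.45 for C5-C7 and a bond order of 1.47 for C6-O2. The blind forecast that the transition state would be central does not hold: this is an early transition state.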